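The question: for the step `C=CCn1c(CSc2nnc(-c3ccccc3)n2-c2ccccc2)n[nH:6][c:5]1=[S:1].[OH2:7]>>C=CCn1c(CSc2nnc(-c3ccccc3)n2-c2ccccc2)n[n:6][c:5]1[SH:1].[OH2:7]`, how large is the barrier, and what are the lengths of S1-H7 and H7-O7 in the transition structure?

The forecaster pictured one concerted event through a cyclic arrangement of N6, H6, O7, H7, S1 and C5, with O7 taking up H6 and S1 taking up H7. It argued that a direct shift across N6, C5 and S1 would cost far more. The forecaster reasoned that the water would sit on the substrate through a good contact from the ring proton and a weaker one from water to sulfur. It expected both contacts to need reorganizing. It argued that the gas phase would offer no stabilization for a developing charge separation. The forecaster judged the height from comparable water-relayed shifts in thioamides. It reasoned that sulfur would be a weak base, so the water hydrogen should be stretched well beyond its normal length. The forecaster expected S1-H7 to be clearly longer than a finished thiol bond.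

The drawing shows a proton shift from a nitrogen to the sulfur of the thiocarbonyl group beside it, with water carrying the proton.

On the left of the drawing, H6 sits on N6, H7 sits on O7, and S1 is doubly bonded to C5. On the right, the former H7 sits on S1 and the former H6 sits on O7, so S1-H7 and H6-O7 form while N6-H6 and H7-O7 break. C5-S1 falls to a single bond. Neither the allyl group on the ring nitrogen beside C5 nor the methylene-sulfur side chain on the neighbouring ring carbon carries a changing bond in the drawing.

The source of both energies and geometries is the neural network potential OrbMol v2. The potential was trained to match ωB97M-V in def2-TZVPD. Every electronic energy includes a correction from a small network taught on like steps at the potential's target DFT level. Throughout, the scale is gas-phase electronic energy, from the two partners' complex.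

For the height of this step, the computation shows a barrier that comes to 22.2 kcal/mol. The blind guess of 23.0 kcal/mol for the barrier proved 0.8 kcal/mol too high. The same step carries a reaction energy that comes to 13.2 kcal/mol between the path's two minima, where the products remain together as one complex. The start is one located arrangement of the partners, in one conformer, which need not be the lowest.

Now the geometry, beginning with H6. The ring contributes N6-H6 at 1.02 Å at the path's start, and the newly made water contributes H6-O7 at 0.98 Å at the product end. Between these two pictures lie N6-H6 at 1.46 Å in the transition state and H6-O7 at 1.09 Å at the transition state. GFN2-xTB supplied the bond orders, of Wiberg's kind. The same saddle-point picture carries N6-H6 with a bond order of 0.24 in the transition state and H6-O7 with a bond order of 0.63, along with C5-S1 with a bond order of 1.18.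

The proton H7 remains. The water enters with an H7-O7 distance of 0.98 Å at the reactant end. Then come H7-O7 with a bond order of 0.49 at the saddle and H7-O7 at 1.20 Å at the transition state. The guess of 1.28 Å for H7-O7 ended up 0.08 Å too long.

The new bond at sulfur appears as S1-H7 at 1.35 Å at the path's end. Against that stand S1-H7 with a bond order of 0.40 at the saddle point and S1-H7 at 1.67 Å at the saddle. The guess of 1.56 Å for S1-H7 proved 0.11 Å too short. The electronic energies contain no zero-point energy, and a hydrogen moves in this step.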